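`C[C@H:4](Br)[C:8](=[O:3])[CH:1]=[N+:5]=[N-:7]`

You have three bonds to sort today, C4-C1, C4-C8 and C1-N5: which is made and which are broken? Read the reaction: `C[C@H:4](Br)[C:8](=[O:3])[CH:1]=[N+:5]=[N-:7]>>C[C@H:4](Br)[CH:1]=[C:8]=[O:3].[N:5]#[N:7]`. The step drawn here, read from left to right, is a Wolff rearrangement. On the left stands one molecule, a diazo ketone. C8 is its carbonyl carbon, double-bonded to O3, and it has two carbon neighbours, C4 and C1. What sits on C4? A methyl group, a bromine and one hydrogen, at a stereocentre. C1 bears one hydrogen and the diazo group, N5 and N7. And on the right? Two molecules: a ketene with the chain C1, C8, O3, and a nitrogen molecule made of N5 and N7. C4 passes from C8 to C1: C4-C1 is the new bond, C4-C8 is gone, and C1-N5 is gone too. C8-C1 rises to a double bond, and N5-N7 becomes a triple bond. All energies are electronic energies in the gas phase; one set of geometries, optimised at B3LYP-D3(BJ)/def2-SVP, serves both levels; by reaction energy is meant the difference between the separate, relaxed molecules of the two sides. At B3LYP-D3(BJ)/def2-SVP this step's reaction energy is -23.4 kcal/mol; at ωB97M-V/def2-TZVP it is -34.3 kcal/mol; the shift is -10.9 kcal/mol. Among the 110 steps counted for this class, the shift has a median of -11.2 kcal/mol, eight of ten from -12.1 kcal/mol to -10.9 kcal/mol; this step, one of those counted, lies at the upper end of that span. With a further step of this class in hand, take 11.2 kcal/mol off the value at B3LYP-D3(BJ)/def2-SVP, and the result estimates that step's reaction energy at ωB97M-V/def2-TZVP, allowing 0.9 kcal/mol, that span's farthest reach from its median; what the margin covers is the shift's spread among the counted steps, not the error of either level. Applied to this step, the rule turns -23.4 kcal/mol into -34.6 kcal/mol (less 11.2 kcal/mol); the calculation at ωB97M-V/def2-TZVP has -34.3 kcal/mol, 0.3 kcal/mol away, inside the margin.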